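`[CH:5]#[N+:7][NH-:2].COC(=O)[C:3](NC(C)=O)=[CH2:1]`

Look at the ring before anything else. Five reacting atoms make it up: C1, C3, N2, N7 and C5. Three of them, C5, N7 and N2, come in a row from the small partner `[CH:5]#[N+:7][NH-:2]`, where N7 carries a formal positive charge and N2 a formal negative one. The other two, C1 and C3, are the ends of the carbon-carbon double bond in `COC(=O)[C:3](NC(C)=O)=[CH2:1]`. C1 is a plain methylene end. C3 bears both the methyl ester group and the acetamido group.

What has to happen for the ring to close? Read it off the product, `COC(=O)[C@:3]1(NC(C)=O)[NH:2][N:7]=[CH:5][CH2:1]1`. C5-C1 forms and N2-C3 forms. Inside the small partner, the triple bond C5-N7 drops to a double bond. In the alkene, C1-C3 drops to a single bond. You end with a five-membered ring that holds two neighbouring nitrogen atoms, and C3 has become a carbon with four different neighbours.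

That leaves you with three questions. Do the two new bonds change at one time or one after the other? Where on the path does the transition state lie? And how high is the barrier?

Two conventions, so that every number means something to you. On bonds, charges are IAO charges and bond orders are Wiberg bond orders in the IAO basis. On energies, energies are given in electronic energy at B3LYP-D3(BJ)/def2-SVP in the gas phase, unless something else is named, and a barrier is counted from the complex of the two partners.

Now walk the path from the reactant end. Keep your eye on the two gaps that must close, the carbon-carbon one and the nitrogen-carbon one. In the calculation, 3% into the stretch of the path in which the bonds change, the electronic energy at B3LYP-D3(BJ)/def2-SVP in the gas phase stands at 5.3 kcal/mol above the complex of the two partners; C5-C1 is 2.56 Å long (bond order 0.09), N2-C3 is 2.82 Å long (0.03).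

Where is the top of the path? The calculation places it for you: the transition state lies at 21% of the stretch of the path in which the bonds change. How much energy does that take? The path itself has a barrier in electronic energy above the complex of the two partners at B3LYP-D3(BJ)/def2-SVP in the gas phase that comes to 7.7 kcal/mol. A second level on the same geometries yields a barrier in electronic energy above the complex of the two partners at ωB97M-V/def2-TZVP//B3LYP-D3(BJ)/def2-SVP in the gas phase that comes to 9.2 kcal/mol.

Move on past the top to the middle of the stretch. Look again at the same two gaps and at their bond orders, one beside the other, and check the energy against the complex. There, 50% into the stretch of the path in which the bonds change, the electronic energy at B3LYP-D3(BJ)/def2-SVP in the gas phase stands at 7.5 kcal/mol below the complex of the two partners; C5-C1 is 1.65 Å long (bond order 0.85), N2-C3 is 2.49 Å long (0.29).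

You have now seen both gaps at two places on the path, so compare the lengths and bond orders for yourself. Is there a break anywhere on the way, an intermediate where the molecule rests? By the computed profile, the path has a single stage.

One question is still open, the one about sequence. As for the two new bonds, along the path C5-C1 changes before N2-C3.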